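The forecaster could see the two structures, the bonds that change, the level and the medium, and it could see no number of the calculation. The reaction as drawn is `C[S@@:7]([CH2:2][C:6](F)=[CH2:5])=[O:4]>>C[S:7][O:4][CH2:5][C:6](F)=[CH2:2]`. As drawn, from left to right, this step is a [2,3]-sigmatropic rearrangement of an allylic sulfoxide or selenoxide (the Mislow-Evans type).

In the reactant, S7 carries a methyl group and O4 and is joined to the methylene carbon C2. C2 is bonded to C6, which bears the fluorine, and C6 is double-bonded to the terminal methylene carbon C5. In the product, O4 stands between S7 and C5, and the double bond lies between C6 and C2. C5-O4 forms and C2-S7 breaks. C6-C2 rises to a double bond, while C5-C6 and S7-O4 each drop to a single bond.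

The forecaster pictured a five-membered cyclic arrangement of S7, C2, C6, C5 and O4. It reasoned that the breaking and the forming would be well coupled. Fluorine on C6 was thought to withdraw electrons inductively and to donate weakly into the shifting pi system. Since C6 should stay trigonal throughout, the forecaster expected the fluorine to leave the barrier close to that of an unsubstituted allyl sulfoxide. The forecaster thought that the entropy loss would be small for a unimolecular step. The forecaster guessed a single figure for the barrier from these considerations. The forecaster reasoned that sulfoxide and sulfenate ester should lie close in energy, with the transition state expected near the middle of the path. The forecaster expected C2-S7 to be stretched well beyond a normal single bond at the transition state. It expected C5-O4 to be still long there, with both bonds partial to a similar degree.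

Energies come next. For all that follow, the level is ωB97M-V/def2-TZVP//B3LYP-D3(BJ)/def2-SVP in the gas phase and the energies are given in free energy (harmonic, 1 M), unless something else is named; a barrier is counted from the minimum at the reactant end of the path. In the calculation the climb comes out as a barrier of 28.6 kcal/mol in free energy (harmonic, 1 M) above the minimum at the reactant end of the path at ωB97M-V/def2-TZVP//B3LYP-D3(BJ)/def2-SVP in the gas phase. The blind forecast of 25.0 kcal/mol for the barrier in free energy (harmonic, 1 M) above the minimum at the reactant end of the path at ωB97M-V/def2-TZVP//B3LYP-D3(BJ)/def2-SVP in the gas phase lies 3.6 kcal/mol under the calculated value. For the whole step, the calculation has a 1.6 kcal/mol reaction energy in free energy (harmonic, 1 M) between the minima at the two ends of the path at ωB97M-V/def2-TZVP//B3LYP-D3(BJ)/def2-SVP in the gas phase.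

The geometry begins with the sulfur-carbon bond. The optimised reactant has a C2-S7 distance of 1.89 Å at the reactant end of the path. The saddle point then shows a C2-S7 distance of 2.52 Å at the transition state. The forecast of 2.35 Å for C2-S7 is 0.17 Å shorter than the calculated value. On the oxygen side, the optimised saddle point has a C5-O4 distance of 2.06 Å. The forecast of 2.05 Å for C5-O4 is 0.01 Å shorter than the calculated value and counts as a hit. Next along the path comes a C5-O4 distance of 1.42 Å at the product end of the path.

By bond order is meant the Wiberg bond order in the IAO basis, by charge the IAO charge, at B3LYP-D3(BJ)/def2-SVP. The two bonds in question carry a C5-O4 bond order of 0.38 at the transition state and a C2-S7 bond order of 0.32. Around them stand a C6-C2 bond order of 1.46, a C5-C6 bond order of 1.42 and an S7-O4 bond order of 1.17. The sulfur-oxygen unit starts with S7 with a charge of 1.04 e at the reactant end of the path and O4 with a charge of -0.86 e. At the saddle point it has S7 with a charge of 0.66 e at the transition state and O4 with a charge of -0.67 e.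

How far has each bond come? C5-O4 has made 38% of its change in bond order, and C2-S7 has made 60% of its change in bond order. C2-S7 is further along than C5-O4 at the transition state. The two forming and breaking bonds have made 49% of their change in bond order on average at the transition state, with a synchronicity of 0.77 at the transition state. Along the path the bonds change in one stage. The blind forecast that the transition state would be central holds: the transition state is central.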